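`FC(F)[C:3]#[N+:1][S-:5].CC/[CH:2]=[CH:7]/C=O>>CC[C@H:2]1[C:3](C(F)F)=[N:1][S:5][C@@H:7]1C=O`

`C[C:3]#[N+:1][S-:5].CC/[CH:2]=[CH:7]/C=O>>CC[C@H:2]1[C:3](C)=[N:1][S:5][C@@H:7]1C=O`

The two reactions shown share their class: either one, taken from left to right as drawn, is a 1,3-dipolar cycloaddition of a nitrile sulfide to an alkene.

One group separates the two reactions: on C3, the difluoromethyl member carries a difluoromethyl group where the methyl member carries a methyl group. In each member the left-hand side holds two molecules. One is the nitrile sulfide, a chain of C3, N1 and S5 with a triple bond between C3 and N1, a formal positive charge on N1 and a formal negative charge on S5. The other, identical in both members, is an aldehyde whose double bond C2-C7 bears an ethyl group on C2 and the formyl group on C7. The right-hand side holds one molecule, with a five-membered ring of C2, C3, N1, S5 and C7. No atoms bonded on the left-hand side are unbonded on the right-hand side, and the formal charges on N1 and S5 are gone. Two bonds form, C3-C2 and S5-C7, and they close the ring. C3-N1, triple on the left-hand side, is double on the right-hand side; C2-C7, double on the left-hand side, is single on the right-hand side. On both sides the changed group sits directly on C3, an atom whose bonds change.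

The reaction energies compared come from the single level B3LYP-D3(BJ)/def2-SVP, for the gas phase; the same structures, optimised at B3LYP-D3(BJ)/def2-SVP, are used for both kinds of energy, and the harmonic frequencies come from that level; for both members the reaction energy is taken between the separate, relaxed molecules of the two sides, right-hand side less left-hand side; reaction energies are ranked with their signs, the more negative being the lower, and not ranked at 1.0 kcal/mol or less apart; the conditions behind a free energy are an ideal gas at 1 atm for each molecule, and 298.15 K; a product that is one molecule has less free motion than the two reactants had, and only the free energy counts that loss of entropy. In electronic energy, -49.7 kcal/mol is computed as the reaction energy of the difluoromethyl member, -39.9 kcal/mol as that of the methyl member: a difference of 9.8 kcal/mol, and the difluoromethyl member lies lower. Taken in free energy, the reaction energy is -31.7 kcal/mol in the difluoromethyl member's case and -23.6 kcal/mol in the methyl member's; the difference comes to 8.1 kcal/mol, and the lower value belongs to the difluoromethyl member. Subtracting the difluoromethyl member's reaction energy from the methyl member's gives the energy of a formal exchange: the methyl member's reaction forwards, the difluoromethyl member's backwards. From electronic energy to free energy, +18.0 kcal/mol is the shift of the difluoromethyl member's reaction energy and +16.3 kcal/mol that of the methyl member's; the difference was +9.8 kcal/mol and becomes +8.1 kcal/mol: a change of 1.7 kcal/mol. In this class, where 1,131 pairs of 621 reactions are counted, signs aside, the median is 17.4 kcal/mol for a reaction energy's shift and 0.7 kcal/mol for a difference's change, and 1.4 kcal/mol bounds the change in eight pairs out of ten; ranking is possible in electronic energy for 879 pairs: in free energy the ranking comes out the same in 802, opposite in none, too close to call in 77; that count includes this pair. On a further pair from this class, no correction is applied: the difference in electronic energy is taken over in free energy, and eight times out of ten that misses by 1.4 kcal/mol or less; the lower member stays the lower in 802 of 879 pairs that can be ranked; single reaction energies are shifted at least twice as much, 17.4 kcal/mol against 0.7 kcal/mol in the median; the accuracy of the harmonic treatment is not what these counts test. Carried over unchanged, this pair's difference would be off by 1.7 kcal/mol, outside the 1.4 kcal/mol allowed; the difluoromethyl member stays the lower member, in electronic energy and in free energy.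

How often such an estimate holds was counted on some computed cases of the class; for further cases it may hold less often.

The electronic reaction energies are better taken from ωB97M-V/def2-TZVP, which on the same geometries gives -57.2 kcal/mol for the difluoromethyl member and -47.1 kcal/mol for the methyl member.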